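Picture what the forecaster had on the desk: two drawn molecules, the product, the list of bonds that change, and the question asked. What was missing? Every number of the calculation. Start where it started, with the drawing: `CC(=O)O[C:2]([CH:8]=[CH2:1])=[CH2:6].O=C[CH:9]=[CH2:7]>>CC(=O)O[C:2]1=[CH:8][CH2:1][CH2:7][C@@H:9](C=O)[CH2:6]1`. To name the players, partner A is `[CH2:1]=[CH:8][C:2](=[CH2:6])OC(C)=O`, which bears C1, C2, C6 and C8, and partner B is `[CH2:7]=[CH:9]C=O`, which bears C7 and C9. Partner A carries an acetoxy group on C2, and its four labelled carbons run C1, C8, C2, C6. Partner B carries a formyl group on C9, while C7 is its free methylene end. Two bonds form, C1-C7 and C6-C9, so a six-membered carbocycle closes. C1-C8 drops to a single bond, C2-C6 drops to a single bond, C7-C9 drops to a single bond, and C8-C2 rises to a double bond. The reacting atoms form a ring of six atoms at the saddle point, in the endo arrangement, with the formyl group s-cis to the C7-C9 double bond.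

How did the reasoning go from there? The forecaster reasoned that the oxygen on C2 would push electrons into partner A. It thought the formyl group would pull electrons out of partner B. The forecaster concluded that the filled frontier orbital of partner A and the empty one of partner B should control the encounter, and that this pairing should bring the barrier down from that of the unsubstituted parent reaction. The forecaster argued that the acetoxy group should enlarge the orbital weight on C1 (a mistake, since a donor on C2 enlarges the filled orbital's weight on C6 instead), and that C7 should carry the greatest weight in the empty orbital of partner B. From this it expected C1-C7 to be the more developed contact at the saddle point and C6-C9 to trail it with a clearly greater separation. The forecaster judged that the saddle point should come early, since even the more developed bond would still be stretched well beyond its final length.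

Now to the calculation, geometry before energy. Where does the contact between the two unsubstituted ends stand? The optimised saddle point has C1-C7 at 2.04 Å at the transition state. On this distance, the forecast of 2.05 Å for C1-C7 is 0.01 Å longer than the calculated value and counts as a hit. At the other end of the ring you find C6-C9 at 2.53 Å. The forecast of 2.58 Å for C6-C9 is 0.05 Å longer than the calculated value and counts as a hit. For scale, the finished ring shows C1-C7 at 1.54 Å at the product end of the path and C6-C9 at 1.55 Å.

How far have the bonds come electronically? A word on terms: by bond order is meant the Wiberg bond order in the IAO basis, by charge the IAO charge, at B3LYP-D3(BJ)/def2-SVP. By that count, C1-C7 has covered 47% of the way to its product bond order at the transition state, and C6-C9 has covered 23% of the way to its product bond order. Put into one figure, on average the two forming bonds stand at 35% of their change in bond order. As to the place of the saddle point on the path, the blind forecast that the transition state would be early holds: the transition state is early.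

What about the flow of electrons between the two molecules? The orbital energies say that the gap from the HOMO of partner B to the LUMO of partner A at B3LYP-D3(BJ)/def2-SVP, 6.0 eV, is larger than the gap from the HOMO of partner A to the LUMO of partner B at B3LYP-D3(BJ)/def2-SVP, 4.4 eV. At the saddle point partner A has given up 0.12 e of charge at the transition state, and partner B has taken up 0.12 e of charge at the transition state.

Only now do you need energies, and a convention for them: the level is ωB97M-V/def2-TZVP//B3LYP-D3(BJ)/def2-SVP in the gas phase and the energies are given in enthalpy, unless something else is named; a barrier is counted from the separated molecules. What does it cost to bend each partner into shape, and what comes back? In the decomposition, the 19.5 kcal/mol of electronic energy to distort partner A, the 11.0 kcal/mol of electronic energy to distort partner B and the electronic interaction energy of -22.6 kcal/mol between them add up to the barrier of 7.9 kcal/mol in electronic energy above the separated molecules at B3LYP-D3(BJ)/def2-SVP in the gas phase. The ring closure itself comes with a -44.5 kcal/mol reaction energy in enthalpy between the separate, relaxed molecules of the two sides at ωB97M-V/def2-TZVP//B3LYP-D3(BJ)/def2-SVP in the gas phase. How high is the climb at the level that was asked about? The calculation finds a barrier of 16.4 kcal/mol in enthalpy above the separated molecules at ωB97M-V/def2-TZVP//B3LYP-D3(BJ)/def2-SVP in the gas phase. Set against that value, the blind forecast of 16.0 kcal/mol for the barrier in enthalpy above the separated molecules at ωB97M-V/def2-TZVP//B3LYP-D3(BJ)/def2-SVP in the gas phase lies 0.4 kcal/mol under the calculated value and counts as a hit.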